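Two bonds have to be made in `COC(=O)[C:6]#[N+:8][S-:2].O=C/[CH:7]=[CH:4]/c1ccco1>>COC(=O)[C:6]1=[N:8][S:2][C@@H:7](C=O)[C@@H:4]1c1ccco1`: C6-C4 and S2-C7, and as drawn no bond has to break. Let us read the board from left to right. C6 is the nitrile carbon carrying the ester group, and N8 stands between it and the terminal sulfur S2. On the other partner, C7 carries the formyl group and C4 carries the furan ring. C6 joins C4, S2 joins C7, and with N8 these atoms close a five-membered ring. The triple bond C6-N8 drops to a double bond, and C4-C7 drops to a single bond.

As drawn, from left to right, this step is a 1,3-dipolar cycloaddition of a nitrile sulfide to an alkene.

The saddle point and the minima on both sides are optimised at B3LYP-D3(BJ)/def2-SVP, and every other level on our board is a single point on those structures. Our questions are these. How high does the saddle point stand above the separated molecules? How much energy lies between the two sides of the step? How far do those numbers differ from one level to the next? And what does the barrier come to from the complex of the two partners?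

Barriers are counted from the separated molecules; unless something else is named they are given in electronic energy, in the gas phase, at B3LYP-D3(BJ)/def2-SVP. We begin with the level of the structures, where the calculation finds a barrier of 0.3 kcal/mol in electronic energy above the separated molecules at B3LYP-D3(BJ)/def2-SVP in the gas phase. Across the whole step we write down a -38.5 kcal/mol reaction energy in electronic energy between the separate, relaxed molecules of the two sides at B3LYP-D3(BJ)/def2-SVP in the gas phase.

Next on the board comes B3LYP/def2-SVP, the same level without its dispersion term. Here the saddle point carries a barrier of 11.4 kcal/mol in electronic energy above the separated molecules at B3LYP/def2-SVP//B3LYP-D3(BJ)/def2-SVP in the gas phase. For the two sides this column has a -28.2 kcal/mol reaction energy in electronic energy between the separate, relaxed molecules of the two sides at B3LYP/def2-SVP//B3LYP-D3(BJ)/def2-SVP in the gas phase. At B3LYP-D3(BJ)/def2-SVP, in electronic energy, the D3(BJ) dispersion term lowers the barrier, counted from the separated molecules, by 11.0 kcal/mol.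

The third column is again a single point on those structures, and it opens with a barrier of 6.5 kcal/mol in electronic energy above the separated molecules at ωB97X-D/6-311+G(d,p)//B3LYP-D3(BJ)/def2-SVP in the gas phase. Its entry for the two sides is a -45.5 kcal/mol reaction energy in electronic energy between the separate, relaxed molecules of the two sides at ωB97X-D/6-311+G(d,p)//B3LYP-D3(BJ)/def2-SVP in the gas phase. In electronic energy in the gas phase, the change from B3LYP-D3(BJ)/def2-SVP to ωB97X-D/6-311+G(d,p)//B3LYP-D3(BJ)/def2-SVP raises the barrier, counted from the separated molecules, by 6.2 kcal/mol.

We return to the level of the structures for the last question, where the two partners lie together as a complex on the way to the saddle point. The step then costs a barrier of 10.9 kcal/mol in electronic energy above the complex of the two partners at B3LYP-D3(BJ)/def2-SVP in the gas phase. Counted from the complex of the two partners the barrier in electronic energy at B3LYP-D3(BJ)/def2-SVP in the gas phase is 10.6 kcal/mol higher than counted from the separated molecules. The depth of the complex is no sharp number here: in a double-zeta basis close partners borrow each other's basis functions, and that lowers both the complex and the transition state by a few kcal/mol against the separated molecules.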